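`COC[C@H:10]1[CH2:5][C@H:6]2[CH:2]=[CH:8][C@@H:3]1[CH:1]=[CH:9]2`

The reactant carries a single substituent, a methoxymethyl group on C10. C10 is bonded to the bridgehead carbon C3 and to the methylene carbon C5, and C5 is bonded to the second bridgehead carbon, C6. The other two bridges between C3 and C6 each hold one double bond, one between C2 and C8 and one between C1 and C9. The step as drawn is `COC[C@H:10]1[CH2:5][C@H:6]2[CH:2]=[CH:8][C@@H:3]1[CH:1]=[CH:9]2>>COC[CH:10]=[CH2:5].[cH:6]1[cH:2][cH:8][cH:3][cH:1][cH:9]1`. As drawn, from left to right, this step is a retro-Diels-Alder loss of an alkene from a bicyclooctadiene to an arene.

Two bonds must break, C3-C10 and C6-C5. C10-C5 rises to a double bond, and the carbons C6, C2, C8, C3, C1 and C9 are left as the benzene ring. The forecaster pictured the two bonds breaking in concert. The forecaster reasoned that both would have to stretch before the new ring gained its stabilisation, and that the barrier should rest on that cost. The forecaster judged that the gain from the benzene ring would outweigh the trade of two single bonds for two pi bonds, and that the step should release energy.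

The first question is how high the saddle point stands. Here energies are given in electronic energy at ωB97M-V/def2-TZVP//B3LYP-D3(BJ)/def2-SVP in the gas phase, unless something else is named, and a barrier is counted from the reactant at its lowest located minimum. The calculation finds a 36.7 kcal/mol barrier in electronic energy above the reactant at its lowest located minimum at ωB97M-V/def2-TZVP//B3LYP-D3(BJ)/def2-SVP in the gas phase. The blind forecast of 35.0 kcal/mol for the barrier in electronic energy above the reactant at its lowest located minimum at ωB97M-V/def2-TZVP//B3LYP-D3(BJ)/def2-SVP in the gas phase lies 1.7 kcal/mol under the calculated value and counts as a hit.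

Other numbers belong to this same saddle point, and the first set of them runs through the kinds of energy. The first entry on that list is a 34.4 kcal/mol barrier in electronic energy with zero-point energy above the reactant at its lowest located minimum at ωB97M-V/def2-TZVP//B3LYP-D3(BJ)/def2-SVP in the gas phase. Stated as a shift, going from electronic energy to electronic energy with zero-point energy at B3LYP-D3(BJ)/def2-SVP in the gas phase lowers the barrier, counted from the reactant at its lowest located minimum, by 2.4 kcal/mol.

The enthalpy of activation is the difference in enthalpy between the saddle point and the reactant, with vibrational and thermal terms included for both. The next entry is a 34.6 kcal/mol barrier in enthalpy above the reactant at its lowest located minimum at ωB97M-V/def2-TZVP//B3LYP-D3(BJ)/def2-SVP in the gas phase. As a shift, going from electronic energy to enthalpy at B3LYP-D3(BJ)/def2-SVP in the gas phase lowers the barrier, counted from the reactant at its lowest located minimum, by 2.1 kcal/mol.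

The list continues with a 34.1 kcal/mol barrier in free energy (harmonic, 1 atm) above the reactant at its lowest located minimum at ωB97M-V/def2-TZVP//B3LYP-D3(BJ)/def2-SVP in the gas phase. Its shift is stated in the same way: going from electronic energy to free energy (harmonic, 1 atm) at B3LYP-D3(BJ)/def2-SVP in the gas phase lowers the barrier, counted from the reactant at its lowest located minimum, by 2.6 kcal/mol. The treatment of the low modes gives a 34.1 kcal/mol barrier in free energy (low modes after Grimme, 1 atm) above the reactant at its lowest located minimum at ωB97M-V/def2-TZVP//B3LYP-D3(BJ)/def2-SVP in the gas phase. The choice of standard state gives a 34.1 kcal/mol barrier in free energy (harmonic, 1 M) above the reactant at its lowest located minimum at ωB97M-V/def2-TZVP//B3LYP-D3(BJ)/def2-SVP in the gas phase. With both choices made, the entry is a 34.1 kcal/mol barrier in free energy (low modes after Grimme, 1 M) above the reactant at its lowest located minimum at ωB97M-V/def2-TZVP//B3LYP-D3(BJ)/def2-SVP in the gas phase.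

A second set of numbers keeps the structures and varies the method. Keeping the structures of the saddle point and of the minima on both sides as B3LYP-D3(BJ)/def2-SVP gave them, the barrier in electronic energy above the reactant at its lowest located minimum in the gas phase is 30.0 kcal/mol at B3LYP-D3(BJ)/def2-SVP, 27.3 kcal/mol at B3LYP-D3(BJ)/def2-TZVP, 33.8 kcal/mol at PBE0-D3(BJ)/def2-TZVP, 36.2 kcal/mol at ωB97X-D/def2-TZVP and 36.7 kcal/mol at ωB97M-V/def2-TZVP. Each of these can also be set against the level of the geometry. There, going from B3LYP-D3(BJ)/def2-SVP to B3LYP-D3(BJ)/def2-TZVP//B3LYP-D3(BJ)/def2-SVP, in electronic energy in the gas phase, lowers the barrier, counted from the reactant at its lowest located minimum, by 2.7 kcal/mol. On the same comparison, going from B3LYP-D3(BJ)/def2-SVP to PBE0-D3(BJ)/def2-TZVP//B3LYP-D3(BJ)/def2-SVP, in electronic energy in the gas phase, raises the barrier, counted from the reactant at its lowest located minimum, by 3.8 kcal/mol. The last entry is of the same form: going from B3LYP-D3(BJ)/def2-SVP to ωB97X-D/def2-TZVP//B3LYP-D3(BJ)/def2-SVP, in electronic energy in the gas phase, raises the barrier, counted from the reactant at its lowest located minimum, by 6.2 kcal/mol.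

The remaining question is where the step leads. The path ends on a -5.2 kcal/mol reaction energy in electronic energy between the minima at the two ends of the path at ωB97M-V/def2-TZVP//B3LYP-D3(BJ)/def2-SVP in the gas phase. The same path has a -10.3 kcal/mol reaction energy in electronic energy between the minima at the two ends of the path at B3LYP-D3(BJ)/def2-SVP in the gas phase. The calculation arrives at a 0.6 kcal/mol reaction energy in electronic energy between the separate, relaxed molecules of the two sides at ωB97M-V/def2-TZVP//B3LYP-D3(BJ)/def2-SVP in the gas phase. The blind forecast of -15.0 kcal/mol for the reaction energy in electronic energy between the separate, relaxed molecules of the two sides at ωB97M-V/def2-TZVP//B3LYP-D3(BJ)/def2-SVP in the gas phase lies 15.6 kcal/mol under the calculated value.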